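What do the structures actually say, before anyone computes anything? Start with the drawing: `c1cc([C:6]#[N+:8][S-:5])ccc1C1CC1.Br[C:1]#[CH:4]>>Br[c:1]1[c:6](-c2ccc(C3CC3)cc2)[n:8][s:5][cH:4]1`. C6 carries a phenyl ring with a cyclopropyl group at its para position. C6 is also bonded to N8, which bears a formal positive charge, and N8 is bonded to the terminal S5, which bears a formal negative charge. On the other partner, C1 carries bromine and C4 carries hydrogen. Two bonds must form: C6-C1 and S5-C4. The product as drawn holds a five-membered ring of three carbons, one nitrogen and one sulfur.

The step drawn here, read from left to right, is a 1,3-dipolar cycloaddition of a nitrile sulfide to an alkyne.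

What might one anticipate from this alone? The forecaster reasoned that a nitrile sulfide was a reactive, poorly stabilised dipole with a weak sulfur-nitrogen bond. It concluded that the barrier should be low. The forecaster reasoned that two pi bonds would be exchanged for two single bonds. It also reasoned that a high-energy dipole would be consumed and that a fully aromatic ring would be created. The reaction energy should then be strongly negative.

Those are claims, and each needs a number. A number in turn needs its terms fixed: what follows is electronic energy at ωB97M-V/def2-TZVP on geometries from B3LYP-D3(BJ)/def2-SVP in the gas phase wherever nothing else is named, with each barrier counted from the separated molecules. How high, then, is the saddle point? The calculation arrives at a barrier of 11.2 kcal/mol in electronic energy above the separated molecules at ωB97M-V/def2-TZVP//B3LYP-D3(BJ)/def2-SVP in the gas phase. On the height of the step, the blind forecast of 10.0 kcal/mol for the barrier in electronic energy above the separated molecules at ωB97M-V/def2-TZVP//B3LYP-D3(BJ)/def2-SVP in the gas phase lies 1.2 kcal/mol under the calculated value and counts as a hit.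

But is the separated pair the only sensible place to start counting? The saddle point also shows a barrier of 17.3 kcal/mol in electronic energy above the complex of the two partners at ωB97M-V/def2-TZVP//B3LYP-D3(BJ)/def2-SVP in the gas phase. How far apart do the two zeros lie where the geometries were made? Counted from the complex of the two partners the barrier in electronic energy at B3LYP-D3(BJ)/def2-SVP in the gas phase is 7.4 kcal/mol higher than counted from the separated molecules. One caution: in a basis of this size each partner borrows the other's basis functions once the two are close, which lowers the complex and the transition state by a few kcal/mol against the separated molecules (basis-set superposition).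

Now hold the geometries still and ask what the method contributes. The barrier in electronic energy above the separated molecules in the gas phase, always with the saddle point and the minima on both sides as optimised at B3LYP-D3(BJ)/def2-SVP, comes to 7.7 kcal/mol at B3LYP-D3(BJ)/def2-SVP, 7.7 kcal/mol at B3LYP-D3(BJ)/6-31G(d), 7.5 kcal/mol at PBE0-D3(BJ)/def2-SVP, 9.1 kcal/mol at PBE0-D3(BJ)/def2-TZVP and 11.2 kcal/mol at ωB97M-V/def2-TZVP. Taking the changes one at a time, in electronic energy in the gas phase, the change from B3LYP-D3(BJ)/def2-SVP to B3LYP-D3(BJ)/6-31G(d)//B3LYP-D3(BJ)/def2-SVP moves the barrier, counted from the separated molecules, by 0.0 kcal/mol, which counts as about the same. The next change gives this result: in electronic energy in the gas phase, the change from B3LYP-D3(BJ)/def2-SVP to PBE0-D3(BJ)/def2-SVP//B3LYP-D3(BJ)/def2-SVP moves the barrier, counted from the separated molecules, by 0.2 kcal/mol, which counts as about the same. With the third, in electronic energy in the gas phase, the change from B3LYP-D3(BJ)/def2-SVP to PBE0-D3(BJ)/def2-TZVP//B3LYP-D3(BJ)/def2-SVP raises the barrier, counted from the separated molecules, by 1.4 kcal/mol.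

Where does the step lead? The path shows a -83.2 kcal/mol reaction energy in electronic energy between the minima at the two ends of the path at ωB97M-V/def2-TZVP//B3LYP-D3(BJ)/def2-SVP in the gas phase. The geometry's own level shows a -74.9 kcal/mol reaction energy in electronic energy between the minima at the two ends of the path at B3LYP-D3(BJ)/def2-SVP in the gas phase. The two sides show a -89.2 kcal/mol reaction energy in electronic energy between the separate, relaxed molecules of the two sides at ωB97M-V/def2-TZVP//B3LYP-D3(BJ)/def2-SVP in the gas phase. The blind forecast of -78.0 kcal/mol for the reaction energy in electronic energy between the separate, relaxed molecules of the two sides at ωB97M-V/def2-TZVP//B3LYP-D3(BJ)/def2-SVP in the gas phase lies 11.2 kcal/mol over the calculated value.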